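A forecaster with only the structures would first ask which atoms have to meet. The drawn step names them: `CCO/[CH:9]=[CH:8]/[CH:7]=[CH:5]/COC[CH:3]=[CH2:2]>>CCO[C@H:9]1[CH2:2][C@@H:3]2COC[C@H:5]2[CH:7]=[CH:8]1`. One open chain goes in. A tether of carbon, oxygen and carbon joins C5 to C3, and an ethoxy group sits on C9. Two bonds form, C5-C3 and C9-C2. In the same step C7-C8 rises to a double bond, while C5-C7, C8-C9 and C3-C2 drop to single bonds. The product holds a six-membered carbon ring fused to a five-membered ring with the oxygen in it. The step drawn here, read from left to right, is an intramolecular Diels-Alder reaction. The saddle point at issue here is the trans one.

The drawing leaves open what matters next. How long should each new bond be at the saddle point? The forecaster reasoned, mistakenly, that the ethoxy group would favour the C9-C2 bond: a donor on C9 in fact makes the far carbon, C5, the nucleophilic end of the diene. It argued that the short tether would restrain the C5-C3 end. The forecaster concluded that the two effects would roughly cancel, with C9-C2 slightly shorter than C5-C3. How high should the climb be? The forecaster judged that an alkene with no activating group would push the barrier up. It also reasoned that the trans approach of the tether would add to the climb. The tether and the ethoxy donor were expected to take some of that back. Where on the path should the saddle point lie? The forecaster reasoned that neither partner was strongly polarized, so the transition state should be central.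

Is there a single saddle point between the two ends at all? The path runs in one stage, and the saddle point carries a single imaginary frequency of 484i cm-1.

What, then, do the new bonds measure there? The optimised structure has C5-C3 at 2.11 Å at the transition state. The forecast of 2.30 Å for C5-C3 is 0.19 Å longer than the calculated value. The second new bond stands with C9-C2 at 2.29 Å. As for this distance, the forecast of 2.15 Å for C9-C2 is 0.14 Å shorter than the calculated value and counts as a hit. The guess that C9-C2 would be shorter than C5-C3, however, does not hold. What are these lengths to be held against? The finished bonds serve: C5-C3 at 1.53 Å at the product end of the path and C9-C2 at 1.55 Å. And how does the motion across the saddle point divide between the two? C5-C3 makes up 50% of the stretching of the two forming bonds in the imaginary mode, and C9-C2 makes up 50% of the stretching of the two forming bonds in the imaginary mode.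

Now the height of the climb, which needs a convention before any number can mean anything: unless the sentence names something else, read every energy as electronic energy at ωB97M-V/def2-TZVP on geometries from B3LYP-D3(BJ)/def2-SVP in the gas phase and every barrier as measured from the minimum at the reactant end of the path. Does a surrounding medium matter? Going from the gas phase to the SMD (solvation model based on density) continuum model of acetonitrile at B3LYP-D3(BJ)/def2-SVP, in electronic energy, moves the barrier, counted from the reactant at its lowest located minimum, by 0.3 kcal/mol: the two values count as about the same. The other end of the polarity scale can be tested too: going from the gas phase to the SMD (solvation model based on density) continuum model of toluene at B3LYP-D3(BJ)/def2-SVP, in electronic energy, moves the barrier, counted from the reactant at its lowest located minimum, by 0.0 kcal/mol: the two values count as about the same. Does the answer hang on the functional? On the geometries optimised at B3LYP-D3(BJ)/def2-SVP, the saddle point's and those of the minima on both sides, the barrier in electronic energy above the minimum at the reactant end of the path in the gas phase comes to 19.1 kcal/mol at B3LYP-D3(BJ)/def2-SVP, 19.3 kcal/mol at B3LYP-D3(BJ)/6-31G(d), 17.5 kcal/mol at PBE0-D3(BJ)/def2-TZVP, 24.2 kcal/mol at ωB97X-D/6-311+G(d,p) and 23.3 kcal/mol at ωB97M-V/def2-TZVP. The blind forecast of 27.0 kcal/mol for the barrier in electronic energy above the minimum at the reactant end of the path at ωB97M-V/def2-TZVP//B3LYP-D3(BJ)/def2-SVP in the gas phase lies 3.7 kcal/mol over the calculated value. And what lies at the far end of the path? The step closes with a reaction energy of -36.8 kcal/mol between the minima at the two ends of the path, in electronic energy at ωB97M-V/def2-TZVP//B3LYP-D3(BJ)/def2-SVP in the gas phase.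

Lengths alone cannot place the saddle point on the path, and placing it takes one more definition: by bond order is meant the Wiberg bond order in the IAO basis, by charge the IAO charge, at B3LYP-D3(BJ)/def2-SVP. The new bonds stand at the saddle point with C5-C3 with a bond order of 0.40 at the transition state and C9-C2 with a bond order of 0.34. The old skeleton of the chain has C7-C8 with a bond order of 1.41, C5-C7 with a bond order of 1.43 and C8-C9 with a bond order of 1.40, and the alkene carbons have C3-C2 with a bond order of 1.48. How far has each new bond come from its start? C5-C3 has made 40% of its change in bond order, and C9-C2 has made 35% of its change in bond order. On average the two forming bonds stand at 38% of their change in bond order. On the position along the path, the blind forecast that the transition state would be central does not hold: this is an early transition state.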